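`CO[C@@H:5]1[C:9](=O)[CH:7]=[C:2]1O[Si](C)(C)C`

Look first at the drawing. The reactant holds a four-membered ring. Around that ring, C5 carries a methoxy group and a hydrogen, C9 is the ketone carbon, and C2 carries the siloxy group and is double-bonded to C7. Here is the step: `CO[C@@H:5]1[C:9](=O)[CH:7]=[C:2]1O[Si](C)(C)C>>CO/[CH:5]=[C:2](\O[Si](C)(C)C)[CH:7]=[C:9]=O`. Read it from left to right and you see C9-C5 break, while C2-C5 rises to a double bond, C7-C2 drops to a single bond and C9-C7 rises to a double bond. The step drawn here, read from left to right, is an electrocyclic ring opening of a cyclobutenone to a vinylketene.

What would you expect from the structures alone? The forecaster reasoned from the bare four-membered enone and expected the methoxy group to trim its barrier by rotating outward. It expected the siloxy conjugation to trim the barrier as well. For the energy of the step, the forecaster reasoned that opening the ring would be paid for by turning a ketone and an alkene into a ketene and a dienol ether. It argued that the two oxygens conjugated across the open form should tilt the balance toward that form.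

So how high is the barrier? First the convention: energies are given in electronic energy at ωB97M-V/def2-TZVP//B3LYP-D3(BJ)/def2-SVP in the gas phase, unless something else is named, and a barrier is counted from the reactant at its lowest located minimum. The calculation finds a 27.4 kcal/mol barrier in electronic energy above the reactant at its lowest located minimum at ωB97M-V/def2-TZVP//B3LYP-D3(BJ)/def2-SVP in the gas phase. The blind forecast of 25.0 kcal/mol for the barrier in electronic energy above the reactant at its lowest located minimum at ωB97M-V/def2-TZVP//B3LYP-D3(BJ)/def2-SVP in the gas phase lies 2.4 kcal/mol under the calculated value.

Now walk through the kinds of energy, starting from that bare electronic value. The first stop is a 25.5 kcal/mol barrier in electronic energy with zero-point energy above the reactant at its lowest located minimum at ωB97M-V/def2-TZVP//B3LYP-D3(BJ)/def2-SVP in the gas phase. Next comes a 25.6 kcal/mol barrier in enthalpy above the reactant at its lowest located minimum at ωB97M-V/def2-TZVP//B3LYP-D3(BJ)/def2-SVP in the gas phase. The harmonic treatment then brings you to a 24.8 kcal/mol barrier in free energy (harmonic, 1 atm) above the reactant at its lowest located minimum at ωB97M-V/def2-TZVP//B3LYP-D3(BJ)/def2-SVP in the gas phase. Change the standard state and you read a 24.8 kcal/mol barrier in free energy (harmonic, 1 M) above the reactant at its lowest located minimum at ωB97M-V/def2-TZVP//B3LYP-D3(BJ)/def2-SVP in the gas phase.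

What about the soft vibrations? The treatment of low modes after Grimme places each vibration's entropy between that of a harmonic oscillator and that of a free rotor, the softer the vibration the closer to the rotor, while zero-point energy and enthalpy stay harmonic. With it you arrive at a 25.2 kcal/mol barrier in free energy (low modes after Grimme, 1 atm) above the reactant at its lowest located minimum at ωB97M-V/def2-TZVP//B3LYP-D3(BJ)/def2-SVP in the gas phase. Its partner in the other standard state is a 25.2 kcal/mol barrier in free energy (low modes after Grimme, 1 M) above the reactant at its lowest located minimum at ωB97M-V/def2-TZVP//B3LYP-D3(BJ)/def2-SVP in the gas phase.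

Keep the geometries and change the method. With the saddle point and the minima on both sides kept as optimised at B3LYP-D3(BJ)/def2-SVP, the barrier in electronic energy above the reactant at its lowest located minimum in the gas phase comes to 24.1 kcal/mol at B3LYP-D3(BJ)/def2-SVP, 24.8 kcal/mol at B3LYP/6-31G(d), 21.9 kcal/mol at B3LYP-D3(BJ)/def2-TZVP and 27.4 kcal/mol at ωB97M-V/def2-TZVP. Compare each with the level that made the geometries. Set against B3LYP-D3(BJ)/def2-SVP, B3LYP/6-31G(d)//B3LYP-D3(BJ)/def2-SVP moves the barrier, counted from the reactant at its lowest located minimum, by 0.7 kcal/mol, which counts as about the same, both in electronic energy in the gas phase. Then, set against B3LYP-D3(BJ)/def2-SVP, B3LYP-D3(BJ)/def2-TZVP//B3LYP-D3(BJ)/def2-SVP lowers the barrier, counted from the reactant at its lowest located minimum, by 2.2 kcal/mol, both in electronic energy in the gas phase.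

What does a surrounding continuum do? Going from the gas phase to a conductor-like polarizable continuum model of acetonitrile at B3LYP-D3(BJ)/def2-SVP, in electronic energy, moves the barrier, counted from the reactant at its lowest located minimum, by 0.1 kcal/mol, which counts as about the same. Next, going from the gas phase to the SMD (solvation model based on density) continuum model of acetonitrile at B3LYP-D3(BJ)/def2-SVP, in electronic energy, moves the barrier, counted from the reactant at its lowest located minimum, by 0.4 kcal/mol, which counts as about the same. The other solvent comes after that: going from the gas phase to a conductor-like polarizable continuum model of toluene at B3LYP-D3(BJ)/def2-SVP, in electronic energy, moves the barrier, counted from the reactant at its lowest located minimum, by 0.1 kcal/mol, which counts as about the same. Finally, going from the gas phase to the SMD (solvation model based on density) continuum model of toluene at B3LYP-D3(BJ)/def2-SVP, in electronic energy, moves the barrier, counted from the reactant at its lowest located minimum, by 0.6 kcal/mol, which counts as about the same.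

Where does the step lead? The calculation has a reaction energy in electronic energy between the minima at the two ends of the path at ωB97M-V/def2-TZVP//B3LYP-D3(BJ)/def2-SVP in the gas phase that comes to 6.4 kcal/mol. The path shows a reaction energy in electronic energy between the minima at the two ends of the path at B3LYP-D3(BJ)/def2-SVP in the gas phase that comes to 3.0 kcal/mol. The step carries a reaction energy in electronic energy between the separate, relaxed molecules of the two sides at ωB97M-V/def2-TZVP//B3LYP-D3(BJ)/def2-SVP in the gas phase that comes to 5.4 kcal/mol. The blind forecast of -1.0 kcal/mol for the reaction energy in electronic energy between the separate, relaxed molecules of the two sides at ωB97M-V/def2-TZVP//B3LYP-D3(BJ)/def2-SVP in the gas phase lies 6.4 kcal/mol under the calculated value.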